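Which atoms and groups take part in this step, and which bonds change between them?

Let us take the reaction as drawn: `C[SiH:6](C)[CH2:9][C:8](c1cccc(C=O)c1)=[O:3]>>C[SiH:6](C)[O:3][C:8](c1cccc(C=O)c1)=[CH2:9]`. As drawn, from left to right, this step is a 1,3-shift of a silyl group from carbon to oxygen.

Start with the left-hand molecule and with what sits on its reacting atoms. Si6 carries two methyl groups and one hydrogen, and its remaining bond goes to C9. C9 is a methylene carbon with two hydrogens, and it stands between Si6 and C8. C8 is a ketone carbon: it holds O3 by a double bond and also bears a benzene ring. That six-membered ring carries a formyl group in the meta position relative to the ring carbon joined to C8. The molecule thus holds two carbonyl groups, the ketone at C8 and the aldehyde on the ring, and the ketone oxygen O3 is the reacting one. In this molecule O3 is bonded to C8 alone.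

Now read across the arrow. The Si6-C9 bond breaks. The Si6-O3 bond forms. The C8-O3 bond drops to a single bond, and the C9-C8 bond rises to a double bond. What is new on the right is a silyl enol ether: O3 now bridges C8 and Si6, and C9 has become the methylene end of a carbon-carbon double bond. Si6 keeps its two methyl groups and its hydrogen, and the formyl group stands unchanged on the ring.

Barriers from the reactant at its lowest located minimum, in electronic energy, in the gas phase, on geometries optimised at B3LYP-D3(BJ)/def2-SVP. 32.4 kcal/mol at B3LYP/def2-SVP, 32.9 kcal/mol at B3LYP-D3(BJ)/def2-SVP: this step's barrier moves by +0.5 kcal/mol between the two. The class's own record, 83 steps computed alike: a median move of +1.0 kcal/mol, eight of ten from +0.1 kcal/mol to +1.7 kcal/mol: this step lies inside that span. What to allow for on a next step of this class computed alike: 0.9 kcal/mol around the barrier at B3LYP/def2-SVP with the class's median added, as in eight of ten or more of these steps. For this step the sum is 33.4 kcal/mol and the barrier at B3LYP-D3(BJ)/def2-SVP 32.9 kcal/mol: 0.5 kcal/mol apart, within the allowance; with nothing added the two barriers lie 0.5 kcal/mol apart; this step is itself among the 83 steps counted.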